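`N=[C:5]=[CH2:8].C[CH2:3][NH:7]O`

C5-H3, C8-H7, C3-H3, N7-H7, C3-N7 and C8-C5: what has to be made and broken among these bonds in `N=[C:5]=[CH2:8].C[CH2:3][NH:7]O>>[H]/N=[CH:5]\[CH3:8].C/[CH:3]=[N:7]/O`?

Two carbon-hydrogen bonds form, a carbon-hydrogen bond breaks, a hydrogen-nitrogen bond breaks, a carbon-nitrogen single bond becomes a double bond and a carbon-carbon double bond becomes a single bond: this pattern the step shares with the other members of its class, steps that start from two molecules, all from a public data set, all recomputed alike. The class takes in which changing bonds share an atom and leaves out all else in a structure; in size the members go up to 10 non-hydrogen atoms.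

What are the two molecules? One is the ketenimine `[CH2:8]=[C:5]=N`, a chain of three heavy atoms: the methylene carbon C8, the central carbon C5 and a nitrogen bearing one hydrogen. C5 has a double bond to each neighbour and carries no hydrogen. The other is an ethyl-substituted hydroxylamine, `C[CH2:3][NH:7]O`. C3 is the methylene carbon of its ethyl group and bears a methyl group and two hydrogens, H3 being one of them. N7 bears C3, a hydroxyl group and H7.

Where does each hydrogen go? H3 passes from C3 to C5: C3-H3 breaks and C5-H3 forms. H7 passes from N7 to C8: N7-H7 breaks and C8-H7 forms. At the transition state the reacting atoms form a ring of six atoms: C3, H3, C5, C8, H7 and N7.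

What becomes of the bonds between heavy atoms? C3-N7 rises to a double bond and C8-C5 drops to a single bond.

What is new in the products? In the imine `[H]/N=[CH:5]\[CH3:8]`, C8 is now a methyl carbon and C5 bears the former H3. In the oxime `C/[CH:3]=[N:7]/O`, C3 bears one hydrogen beside its methyl group, and N7 bears C3 and the hydroxyl group.

Gas phase, electronic energies, barriers from the separated molecules; the geometries come from B3LYP-D3(BJ)/def2-SVP.

The barrier of this step: 46.3 kcal/mol at M06-2X/def2-TZVP; 46.0 kcal/mol at ωB97M-V/def2-TZVP; the move, -0.3 kcal/mol. The 62 steps of its class computed alike show +0.6 kcal/mol in the median for that change, eight of ten between -0.1 kcal/mol and +1.1 kcal/mol: this step lies under the lower end of that span. A median move of +0.6 kcal/mol is less than the scatter around it: the allowance counts for more than the median; the barrier at ωB97M-V/def2-TZVP of a next step computed alike is estimated by its barrier at M06-2X/def2-TZVP with the class's median added, give or take 0.7 kcal/mol: it held in eight of ten or more of these steps. If nothing is added, this step's barrier at M06-2X/def2-TZVP is 0.3 kcal/mol off the one at ωB97M-V/def2-TZVP; with the median added the sum reads 46.9 kcal/mol and misses by 0.9 kcal/mol: outside the allowance; on this step the median added makes the miss larger, not smaller. This step is one of the 62 steps counted.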